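In `C[C:8](=[O:6])/[C:5](O)=[C:4](\C)N>>C[C:8]1=[C:5](O)[C:4](C)(N)[O:6]1`, C4-O6 forms, C5-C4 drops to a single bond, C5-C8 rises to a double bond and C8-O6 drops to a single bond. This step is classed by the bonds that change in it: a carbon-oxygen bond forms, a carbon-carbon single bond becomes a double bond, a carbon-carbon double bond becomes a single bond and a carbon-oxygen double bond becomes a single bond; the other members are steps that start from one molecule, taken from a public data set and computed anew, that share this pattern. For the class it counts which bonds change and which of them share an atom, nothing else in the molecule; no member has more than 9 non-hydrogen atoms.

What does the reactant carry at these atoms? It is a neutral open chain of five carbon atoms. C8 is a ketone carbon: it bears a methyl group and the doubly bonded O6, and a single bond joins it to C5. C5 bears a hydroxyl group and is joined to C4 by a double bond. C4 bears a methyl group and an amino group.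

Which atoms have to meet? O6 stands on C8, and C4 lies two bonds from C8 along the chain, through C5. The new bond C4-O6 joins this oxygen to the other end of the carbon-carbon double bond. At the saddle point the reacting atoms form a ring of four atoms.

What is new in the product? It is an isomer of the reactant, and it holds a ring of three carbon atoms and one oxygen atom, with O6 between C4 and C8. The ring has its double bond between C5 and C8. C4 now bears the methyl group, the amino group, O6 and C5. C8 bears its methyl group and O6, and C5 bears the hydroxyl group.

Barriers from the minimum at the reactant end of the path, in electronic energy, in the gas phase, on geometries optimised at B3LYP-D3(BJ)/def2-SVP. Between B3LYP/def2-SVP and B3LYP-D3(BJ)/def2-SVP this step's barrier moves by +0.1 kcal/mol: from 41.1 kcal/mol to 41.2 kcal/mol. Its class, 123 steps computed alike, has a median of +0.3 kcal/mol for that change, with eight of ten from -0.2 kcal/mol to +0.7 kcal/mol: this step lies inside that span. The class's median move is small, +0.3 kcal/mol, so it is the allowance that counts; what carries over to a next step computed alike is the barrier at B3LYP/def2-SVP plus the class's median, with an allowance of 0.5 kcal/mol, as an estimate of the barrier at B3LYP-D3(BJ)/def2-SVP: it held in eight of ten or more of these steps. With nothing added this step's barriers at B3LYP/def2-SVP and at B3LYP-D3(BJ)/def2-SVP lie 0.1 kcal/mol apart; with the median added the sum reads 41.4 kcal/mol and misses by 0.2 kcal/mol: within the allowance; for this one step adding the median widens the miss. This step belongs to the 123 steps counted.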